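`[CH:5]#[N+:7][O-:2].CC[C:4](C(C)(C)C)=[O:1]`

We start with what both reactions share: the ketone `CC[C:4](=[O:1])C(C)(C)C`, reacting through its carbonyl carbon C4 and oxygen O1, and a partner with C5, N7 and O2 in a row. For the hydrogen member the step is drawn as `[CH:5]#[N+:7][O-:2].CC[C:4](C(C)(C)C)=[O:1]>>CC[C@@:4]1(C(C)(C)C)[O:2][N:7]=[CH:5][O:1]1`. Two bonds form, C5-O1 and O2-C4, and a five-membered ring closes. O1-C4 drops to a single bond, and C5-N7 drops from a triple to a double bond.

The one change sits on C5: the bromo member, `[O-:2][N+:7]#[C:5]Br`, carries bromine where the hydrogen member carries hydrogen. C5 is one end of a forming bond. The group stands directly on a reacting atom.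

What does that do to the barrier? What does it do to the new bond at C5, and to the bond at the other end of the partner? Where does each step end?

Here the level is ωB97M-V/def2-TZVP//B3LYP-D3(BJ)/def2-SVP in the gas phase, energies are told in electronic energy and a barrier is measured from the separated molecules, save where something else is named. Set side by side, from the hydrogen member to the bromo member the barrier in electronic energy above the separated molecules at ωB97M-V/def2-TZVP//B3LYP-D3(BJ)/def2-SVP in the gas phase goes down by 4.3 kcal/mol, from 14.3 kcal/mol to 10.0 kcal/mol.

Now the transition states. The group stands on C5. The bond to ask about next is C5-O1. Across the two optimised structures, C5-O1 at the transition state of the bromo member, 1.95 Å, is longer than that bond at the transition state of the hydrogen member, 1.91 Å.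

The other new bond is O2-C4, and O2 sits two bonds from C5. Within the hydrogen member, O2-C4 at the transition state of the hydrogen member, 2.24 Å, is longer than C5-O1, 1.91 Å. Within the bromo member, O2-C4 at the transition state of the bromo member, 2.21 Å, is longer than C5-O1, 1.95 Å.

How far has each bond come? Bond orders are Wiberg bond orders in the IAO basis, at B3LYP-D3(BJ)/def2-SVP. The two members are about the same in the O2-C4 distance, the share of its change in bond order that C5-O1 has made and the share of its change in bond order that O2-C4 has made, all at the transition state. For the bromo member alone, C5-O1 and O2-C4 are about equally far along at the transition state of the bromo member. Along the path, the transition state is early in both members.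

Where do the two steps end? The products are the rings `CC[C@]1(C(C)(C)C)OC=NO1` and `CC[C@@]1(C(C)(C)C)ON=C(Br)O1`. For these two ends, the reaction energy in electronic energy between the separate, relaxed molecules of the two sides at ωB97M-V/def2-TZVP//B3LYP-D3(BJ)/def2-SVP in the gas phase for the bromo member, -46.2 kcal/mol, is lower than that for the hydrogen member, -39.5 kcal/mol.

A second pair of barriers closes the comparison: the barrier in electronic energy above the separated molecules at B3LYP-D3(BJ)/def2-SVP in the gas phase for the hydrogen member, 12.0 kcal/mol, is higher than that for the bromo member, 7.7 kcal/mol.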